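Read the drawing first, and trust nothing else yet. Take the formyl member: `c1ccc([C:6]#[N+:8][CH2-:7])cc1.O=C[CH:9]=[CH2:4]>>O=C[C@@H:9]1[C:6](c2ccccc2)=[N:8][CH2:7][CH2:4]1`. On C6 sits a phenyl group, C7 is a methylene end, and C4 is the bare terminus of the alkene. Two bonds form, C6-C9 and C7-C4, while C9-C4 drops to a single bond and C6-N8 drops from a triple to a double bond. The formyl group sits directly on C9, an atom that gains a bond. The cyanomethyl member keeps the partner `[CH2-][N+]#Cc1ccccc1` and brings the alkene `N#CC[CH:9]=[CH2:4]` as its other half. Its group stands on the same atom C9, with a methylene between C9 and the cyano group. That group on C9 is the one change.

From the structures alone, what would such a change do? The forecaster reasoned that the cyano group would pull only weakly through its methylene. It expected that alkene to behave like a simple terminal olefin. The forecaster expected the formyl group to lower the empty orbital of its alkene and to carry charge onto oxygen. The forecaster concluded that the formyl member would have the lower barrier and guessed a size for the gap.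

The level is ωB97M-V/def2-TZVP//B3LYP-D3(BJ)/def2-SVP in the gas phase, the energies are given in electronic energy and a barrier is counted from the separated molecules, unless something else is named. The blind forecast that the formyl member would have the lower barrier holds: the barrier in electronic energy above the separated molecules at ωB97M-V/def2-TZVP//B3LYP-D3(BJ)/def2-SVP in the gas phase for the cyanomethyl member, 3.3 kcal/mol, is higher than that for the formyl member, -1.7 kcal/mol. As for the size of the gap, the blind forecast of 5.0 kcal/mol for the gap by which the formyl member would lie below the other, both barriers taken in electronic energy above the separated molecules at ωB97M-V/def2-TZVP//B3LYP-D3(BJ)/def2-SVP in the gas phase, came out exactly right, which counts as a hit. From one member to the other, the barrier in electronic energy above the separated molecules at ωB97M-V/def2-TZVP//B3LYP-D3(BJ)/def2-SVP in the gas phase of the formyl member lies 5.0 kcal/mol below that of the cyanomethyl member. Beside this stands the pair from the geometry optimisation itself: the barrier in electronic energy above the separated molecules at B3LYP-D3(BJ)/def2-SVP in the gas phase for the cyanomethyl member, 0.2 kcal/mol, is higher than that for the formyl member, -6.2 kcal/mol.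

What has to be known next is how far the bonds have come at each transition state, and what sits on the reacting atoms. Charges are IAO charges and bond orders are Wiberg bond orders in the IAO basis, at B3LYP-D3(BJ)/def2-SVP. The transition state is early in both members. How far, in terms of bond order? The mean share of their change in bond order that the two forming bonds have made at the transition state of the cyanomethyl member, 24%, is larger than that at the transition state of the formyl member, 17%. How evenly do the two forming bonds share that change? The synchronicity at the transition state of the cyanomethyl member, 0.97, is larger than that at the transition state of the formyl member, 0.75. In the cyanomethyl member, taken bond by bond, at the transition state of the cyanomethyl member, C7-C4 and C6-C9 are about equally far along.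

Where does the step end? The reaction energy in electronic energy between the separate, relaxed molecules of the two sides at ωB97M-V/def2-TZVP//B3LYP-D3(BJ)/def2-SVP in the gas phase for the formyl member, -75.7 kcal/mol, is higher than that for the cyanomethyl member, -78.5 kcal/mol.

Now the atoms, one at a time. What charge does C9 carry, the atom that bears the varied group? The charge on C9 at the transition state of the cyanomethyl member, -0.15 e, is more positive than that at the transition state of the formyl member, -0.20 e. And C6, its partner in the new bond? The charge on C6 at the transition state of the formyl member, 0.06 e, is more positive than that at the transition state of the cyanomethyl member, 0.03 e. The other new bond joins C7 to C4. What stands on the methylene end? The charge on C7 at the transition state of the cyanomethyl member, -0.23 e, is more positive than that at the transition state of the formyl member, -0.26 e. And on C4, the terminus of the alkene? The charge on C4 at the transition state of the cyanomethyl member, -0.32 e, is more negative than that at the transition state of the formyl member, -0.27 e.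

Does the charge on C4 at the transition state go along with the barrier?

In this pair the lower barrier in electronic energy above the separated molecules at ωB97M-V/def2-TZVP//B3LYP-D3(BJ)/def2-SVP in the gas phase goes with the less negative charge on C4 at the transition state.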